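Student: How far does the computed barrier of this step shift, and what margin do I keep on a further step of its class?

Tutor: Begin with the groups at the reacting atoms, as drawn: `CC(=O)[N-:6][N+:9](C)=[CH2:5].CN(C)[CH:4]=[CH2:8]>>CC(=O)[N:6]1[N:9](C)[CH2:5][C@H:4](N(C)C)[CH2:8]1`. The step drawn here, read from left to right, is a 1,3-dipolar cycloaddition of an azomethine imine to an alkene. In the azomethine imine, N6 carries the acetyl group and a formal negative charge, and it is bonded to N9, which carries a methyl group and a formal positive charge. N9 is double-bonded to the methylene carbon C5. In the alkene, C4 bears the dimethylamino group and one hydrogen, and it is double-bonded to the methylene carbon C8. Two bonds form: C5-C4 and N6-C8. C5-N9 drops to a single bond, and C4-C8 drops to a single bond. The product holds a ring of five atoms, N6, N9, C5, C4 and C8, and it has no formal charges. In the product, C4 is a stereocentre, drawn with one configuration. A barrier is counted from the separated molecules; the structures are the gas-phase ones throughout, and a solvent model is laid on them in single-point calculations; all barriers rest on electronic energies from B3LYP-D3(BJ)/def2-SVP. For this step a barrier of 13.6 kcal/mol in the gas phase stands beside one of 15.4 kcal/mol in a conductor-like polarizable continuum model of toluene; that makes a shift of +1.8 kcal/mol. In the class as counted, 222 steps, a median shift of +1.6 kcal/mol is found, and a span of +0.8 kcal/mol to +2.6 kcal/mol for eight of ten; this step belongs to those counted and lies within that span. Where a further step of this class comes in, to get the barrier in the conductor-like model of toluene, add 1.6 kcal/mol to the one in the gas phase; the margin that goes with the estimate is 1.0 kcal/mol, the span's greatest distance from the median; no error of a continuum model is in that margin, only the spread of the shift; more than half of the median shift is margin here (1.0 kcal/mol of 1.6 kcal/mol): the direction carries to a further step, the size much less so. On the present step 13.6 kcal/mol plus 1.6 kcal/mol comes out at 15.2 kcal/mol; in the conductor-like model of toluene the calculation finds 15.4 kcal/mol, a distance of 0.2 kcal/mol, inside the margin; had nothing been added, 1.8 kcal/mol would lie between the two.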